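The case is a ring-forming addition, drawn as `C1CC1[N+:4](=[CH2:7])[O-:2].CO[C:3]#[CH:5]>>CO[C:3]1=[CH:5][CH2:7][N:4](C2CC2)[O:2]1`. On the first partner a cyclopropyl group stands on N4, and a methoxy group stands on C3 of the second. Each of these groups therefore sits directly on a reacting atom. In the first partner, N4 is bonded to three atoms: O2, C7 and a ring carbon of the cyclopropyl group. It bears a formal positive charge, and O2 bears a formal negative charge. C7 is a bare methylene end, with two hydrogens and a double bond to N4. In the second partner, C5 is the terminal carbon of the triple bond and carries one hydrogen, while C3 carries the methoxy group. The two ends of that triple bond thus differ, and the two ends of the other partner's three-atom unit differ as well, so the drawn product has to be read for how they pair. There, C7 is bonded to C5 and O2 is bonded to C3. Two bonds form, C7-C5 and O2-C3. The product's ring has five atoms, running O2, C3, C5, C7, N4 and back to O2. The methoxy group stands on C3, next to O2 in that ring, and C3 and C5 share a double bond. C7 is now a methylene group between C5 and N4. N4 and O2 carry no formal charge in the product, and N4-O2 is drawn as a single bond on both sides. The cyclopropyl group and the methoxy group come through as drawn, with none of their own bonds among those that change. At the transition state the reacting atoms form a ring of five atoms.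

Energies are electronic, at B3LYP-D3(BJ)/def2-SVP; the barrier is counted from the complex of the two partners; each number in a solvent rests on single points at the gas-phase geometries and is set against the gas phase; 0.5 kcal/mol or less counts as about the same. The calculation finds a barrier of 14.5 kcal/mol in the gas phase. In the conductor-like model acetonitrile raises the barrier by 1.4 kcal/mol and toluene raises it by 0.8 kcal/mol. In SMD acetonitrile raises the barrier by 0.9 kcal/mol and toluene raises it by 0.2 kcal/mol: the second counts as about the same as in the gas phase. For toluene SMD leaves the barrier 0.6 kcal/mol below the conductor-like model's, the larger of the two gaps between the models. Charges are IAO charges. The labelled atoms are O2, N4 and C7 of the first partner and C3 and C5 of the second; at them C7-C5 and O2-C3 form, C7-N4 drops to a single bond and C5-C3 drops to a double bond. At the transition state the labelled atoms bear 0.19 e less charge, signs aside, than at the reactant end of the path. In every 100 steps computed alike whose labelled atoms bear over 0.10 e less charge, signs aside, at the transition state, acetonitrile in the conductor-like model lowers the barrier in 31, raises it in 33 and leaves it about the same in 36: this step belongs to the 33 with the higher barrier; in SMD acetonitrile raises this step's barrier.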